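`[H]/N=[C:8](/C)[O:5]C.N[CH:2]=[O:4]`

Which bonds have to be made and broken among C2, O4, O5 and C8 can be read from the drawn reaction, `[H]/N=[C:8](/C)[O:5]C.N[CH:2]=[O:4]>>[H]/N=[C:8](/C)[O:4][CH:2](N)[O:5]C`. Sorted by what happens to the bonds, this step stands with steps that start from two molecules, from a public data set, recomputed alike, in which likewise two carbon-oxygen bonds form, a carbon-oxygen bond breaks and a carbon-oxygen double bond becomes a single bond. For the class it counts which bonds change and which of them share an atom, nothing else in the molecules; no member has more than 10 non-hydrogen atoms. One partner is methyl acetimidate: its carbon C8 bears a methyl group, a double bond to a nitrogen that carries one hydrogen, and the methoxy oxygen O5. The other partner is formamide: its carbon C2 bears a hydrogen, an amino group and the carbonyl oxygen O4. Neither molecule carries a formal charge as drawn. On the imidate side, C8-O5 breaks. O5-C2 forms, and the methoxy group is then attached to the formamide carbon. C2-O4 drops to a single bond, and C8-O4 forms. Each of the four atoms O5, C2, O4 and C8 stands in exactly two of these changes. In the product, C2 is a saturated carbon bearing a hydrogen, the amino group, O5 and O4, while O4 bridges C2 and C8, and C8 bears O4 in place of O5. The geometries come from B3LYP-D3(BJ)/def2-SVP; the barriers, electronic energies in the gas phase, count from the separated molecules. This step's barrier reads 58.5 kcal/mol at M06-2X/def2-TZVP and 56.4 kcal/mol at ωB97M-V/def2-TZVP, a move by -2.1 kcal/mol. Over 102 steps of the class, computed alike, that change has a median of -2.1 kcal/mol; its middle eight tenths run from -3.4 kcal/mol to -1.1 kcal/mol: this step lies inside that span. The barrier at ωB97M-V/def2-TZVP of a next step computed alike is estimated by its barrier at M06-2X/def2-TZVP with the class's median added, give or take 1.3 kcal/mol: it held in eight of ten or more of these steps. Left as it stands, this step's 58.5 kcal/mol at M06-2X/def2-TZVP lies 2.1 kcal/mol from its barrier at ωB97M-V/def2-TZVP; adding the median gives 56.4 kcal/mol and leaves 0.0 kcal/mol: within the allowance. This step is itself among the 102 steps counted.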